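The forecaster had the drawn structures, the bonds that change, the level and the medium in hand, and had no number from the calculation. What the drawing offers is this: `FC(F)(F)/[CH:3]=[CH:1]/[CH:8]=[CH2:5].c1coc(C[CH:9]=[O:7])c1>>FC(F)(F)[C@H:3]1[CH:1]=[CH:8][CH2:5][C@H:9](Cc2ccco2)[O:7]1`. As drawn, from left to right, this step is a hetero-Diels-Alder reaction of a diene with a heterodienophile. As for who brings what, partner A is `[CH2:5]=[CH:8]/[CH:1]=[CH:3]/C(F)(F)F`, which bears C1, C3, C5 and C8, and partner B is `[O:7]=[CH:9]Cc1ccco1`, which bears O7 and C9. C5-C9 and C3-O7 form and close a six-membered ring that holds O7. C9-O7 drops to a single bond, C5-C8 and C1-C3 drop to single bonds, and C8-C1 rises to a double bond. The trifluoromethyl group is attached to C3, and the furylmethyl group is attached to C9.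

The forecaster judged the pairing of the two partners to be a poor one. It reasoned that the trifluoromethyl group would deactivate partner A, and that partner B would bring no activating group of its own. The forecaster concluded that neither partner would suit the other, and that the barrier should stand well above that of an activated pair. On the bonds, the forecaster reasoned that C5-C9 would profit from better orbital overlap, and that C3-O7 would stay a little longer. It argued that the trifluoromethyl group would disfavour positive charge on C3, and that the difference between the two bonds should therefore stay moderate. It expected the trifluoromethyl and furylmethyl groups to keep both forming bonds fairly long. The forecaster concluded that both bonds would be partly formed at a transition state sitting centrally between reactants and product.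

Now the computed route. The path has a single stage. For the energies, unless something else is named, barriers are counted from the separated molecules and given in electronic energy, in the gas phase, at B3LYP-D3(BJ)/def2-TZVP//B3LYP-D3(BJ)/def2-SVP. The transition state computed for this step is the exo one; the endo one lies lower in energy. The end point of the step comes in with a reaction energy that comes to -21.5 kcal/mol in electronic energy between the separate, relaxed molecules of the two sides at B3LYP-D3(BJ)/def2-TZVP//B3LYP-D3(BJ)/def2-SVP in the gas phase. Across the frontier orbitals of the pair, the gap from the HOMO of partner A to the LUMO of partner B at B3LYP-D3(BJ)/def2-SVP, 6.2 eV, is larger than the gap from the HOMO of partner B to the LUMO of partner A at B3LYP-D3(BJ)/def2-SVP, 4.4 eV. The price of the climb splits into bending each partner and what their contact pays back: the 27.3 kcal/mol of electronic energy to distort partner A, the 15.8 kcal/mol of electronic energy to distort partner B and the electronic interaction energy of -23.6 kcal/mol between them add up to the barrier of 19.5 kcal/mol in electronic energy above the separated molecules at B3LYP-D3(BJ)/def2-SVP in the gas phase. The surroundings get a test as well. With a polar medium, at B3LYP-D3(BJ)/def2-SVP, in electronic energy, a conductor-like polarizable continuum model of acetonitrile in place of the gas phase raises the barrier, counted from the separated molecules, by 2.3 kcal/mol. With a nonpolar one, at B3LYP-D3(BJ)/def2-SVP, in electronic energy, a conductor-like polarizable continuum model of toluene in place of the gas phase raises the barrier, counted from the separated molecules, by 1.3 kcal/mol. Back to the plain barrier: in the calculation, one set of structures, the saddle point and the minima on both sides as optimised at B3LYP-D3(BJ)/def2-SVP, gives a barrier in electronic energy above the separated molecules in the gas phase of 19.5 kcal/mol at B3LYP-D3(BJ)/def2-SVP, 17.7 kcal/mol at PBE0-D3(BJ)/def2-SVP, 21.4 kcal/mol at PBE0-D3(BJ)/def2-TZVP, 25.5 kcal/mol at ωB97X-D/6-311+G(d,p) and 24.5 kcal/mol at B3LYP-D3(BJ)/def2-TZVP. The blind forecast of 30.0 kcal/mol for the barrier in electronic energy above the separated molecules at B3LYP-D3(BJ)/def2-TZVP//B3LYP-D3(BJ)/def2-SVP in the gas phase proved 5.5 kcal/mol too high.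

Then the geometry of the saddle point. The optimised structure has C5-C9 at 2.05 Å at the transition state. The forecast of 2.10 Å for C5-C9 proved 0.05 Å too long, which counts as a hit. The oxygen side of the new ring shows C3-O7 at 2.02 Å. The forecast of 2.22 Å for C3-O7 proved 0.20 Å too long. For scale, the finished ring has C5-C9 at 1.53 Å at the product end of the path and C3-O7 at 1.40 Å.

Next come the bonds themselves, where bond orders are Wiberg bond orders in the IAO basis and charges are IAO charges, at B3LYP-D3(BJ)/def2-SVP. The two new links carry a C5-C9 bond order of 0.47 at the transition state and a C3-O7 bond order of 0.36. The chain of partner A shows a C8-C1 bond order of 1.42, a C5-C8 bond order of 1.42 and a C1-C3 bond order of 1.45. The carbonyl of partner B shows a C9-O7 bond order of 1.44. Measured against the whole change, C5-C9 stands at 47% of its change in bond order, and C3-O7 stands at 36% of its change in bond order. The two forming bonds have made 42% of their change in bond order on average. The blind forecast that the transition state would be central holds: this is a central transition state. With the geometries unchanged, a better level, ωB97M-V/def2-TZVP, gives this step a barrier of 25.5 kcal/mol and a reaction energy of -30.2 kcal/mol.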